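`C[N:8](N)[C:4](C)(C)[C:1](=O)[OH:7]`

Which bonds have to be made and broken among N8, C1, C4 and O7 in `C[N:8](N)[C:4](C)(C)[C:1](=O)[OH:7]>>C[N:8](N)[C:1](=O)[C:4](C)(C)[OH:7]`? A carbon-nitrogen bond forms, a carbon-oxygen bond forms, a carbon-nitrogen bond breaks and a carbon-oxygen bond breaks: this pattern the step shares with the other members of its class, steps that start from one molecule, all from two public data sets, all recomputed alike. The sorting looks at the changing bonds and at which of them share an atom, at nothing beyond in the molecule; the members hold up to 10 non-hydrogen atoms.

What is the starting molecule? It is a carboxylic acid. C1 is the acid carbon: it carries a doubly bonded oxygen and the hydroxyl oxygen O7, and it is joined to C4. C4 has no hydrogen and bears two methyl groups, C1 and N8. N8 bears a methyl group and an amino group besides C4, which gives a pair of linked nitrogens.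

Which partners do the reacting atoms exchange? O7 and N8 trade carbons: C1-O7 breaks and C4-O7 forms, C4-N8 breaks and N8-C1 forms.

What shape do the reacting atoms take on the way? At the saddle point they form a ring of four atoms.

What is new in the product? It is a hydrazide that also carries an alcohol group. C1 is now a carbonyl carbon bearing N8, and C4 now bears O7 as its hydroxyl group, beside its two methyl groups.

Both barriers are electronic energies in the gas phase, counted from the minimum at the reactant end of the path, on geometries from B3LYP-D3(BJ)/def2-SVP. This step's barrier reads 78.8 kcal/mol at M06-2X/def2-TZVP and 76.5 kcal/mol at ωB97M-V/def2-TZVP, a move by -2.3 kcal/mol. The 107 steps of its class computed alike show -2.1 kcal/mol in the median for that change, eight of ten between -3.6 kcal/mol and -0.8 kcal/mol: this step lies inside that span. Take the barrier at M06-2X/def2-TZVP of a next step computed alike and add the median of its class; the barrier at ωB97M-V/def2-TZVP should lie within 1.5 kcal/mol of that: the sum lay that near in eight of ten or more of the steps counted. This step's own barriers, 78.8 kcal/mol at M06-2X/def2-TZVP and 76.5 kcal/mol at ωB97M-V/def2-TZVP, differ by 2.3 kcal/mol; the sum with the median, 76.7 kcal/mol, is 0.2 kcal/mol off, within the allowance. The 107 steps counted include this step.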